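Question: how high is the barrier of the step `COC(=O)[C:4]1=[CH:1]C[CH:5]=[CH:8]1.C[CH:7]=[O:9]>>COC(=O)[C:4]1=[CH:8][C@H:5]2C[C@@H:1]1[C@H:7](C)[O:9]2`, and which of its possible values is meant when one says "the barrier"?

Two bonds form: C1-C7 and C5-O9. No pair of atoms loses its bond as drawn. C7-O9 drops to a single bond, C1-C4 drops to a single bond, C8-C5 drops to a single bond, and C4-C8 rises to a double bond. As drawn, from left to right, this step is a hetero-Diels-Alder reaction of a diene with a heterodienophile. The five-membered ring of the reactant stays, the ester group stays on C4, and the methyl group stays on C7. At the transition state the reacting atoms form a ring of six atoms, and the arrangement is exo.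

How high does this saddle point lie, in which kind of energy, and above which zero? As a convention, what follows is electronic energy at ωB97M-V/def2-TZVP on geometries from B3LYP-D3(BJ)/def2-SVP in the gas phase wherever nothing else is named, with each barrier counted from the separated molecules. On that footing the calculation arrives at a barrier of 23.3 kcal/mol in electronic energy above the separated molecules at ωB97M-V/def2-TZVP//B3LYP-D3(BJ)/def2-SVP in the gas phase.

Now the kind of energy. The first correction brings a barrier of 25.8 kcal/mol in electronic energy with zero-point energy above the separated molecules at ωB97M-V/def2-TZVP//B3LYP-D3(BJ)/def2-SVP in the gas phase. Next comes a barrier of 24.8 kcal/mol in enthalpy above the separated molecules at ωB97M-V/def2-TZVP//B3LYP-D3(BJ)/def2-SVP in the gas phase. The harmonic treatment of the vibrations yields a barrier of 38.8 kcal/mol in free energy (harmonic, 1 atm) above the separated molecules at ωB97M-V/def2-TZVP//B3LYP-D3(BJ)/def2-SVP in the gas phase.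

The treatment of low modes after Grimme gives each vibration an entropy between that of a harmonic oscillator and that of a free rotor, closer to the rotor the softer the vibration, while zero-point energy and enthalpy stay harmonic. This treatment places the saddle point at a barrier of 39.2 kcal/mol in free energy (low modes after Grimme, 1 atm) above the separated molecules at ωB97M-V/def2-TZVP//B3LYP-D3(BJ)/def2-SVP in the gas phase. The other standard state gives a barrier of 36.9 kcal/mol in free energy (harmonic, 1 M) above the separated molecules at ωB97M-V/def2-TZVP//B3LYP-D3(BJ)/def2-SVP in the gas phase in the harmonic treatment. With the low modes after Grimme, it gives a barrier of 37.3 kcal/mol in free energy (low modes after Grimme, 1 M) above the separated molecules at ωB97M-V/def2-TZVP//B3LYP-D3(BJ)/def2-SVP in the gas phase.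

What remains is the starting point of the count. The two partners also form a complex, and from it the calculation arrives at a barrier of 28.6 kcal/mol in electronic energy above the complex of the two partners at ωB97M-V/def2-TZVP//B3LYP-D3(BJ)/def2-SVP in the gas phase. The same zero carries a barrier of 32.1 kcal/mol in free energy (low modes after Grimme, 1 atm) above the complex of the two partners at ωB97M-V/def2-TZVP//B3LYP-D3(BJ)/def2-SVP in the gas phase. Counted from the complex of the two partners the barrier in electronic energy at B3LYP-D3(BJ)/def2-SVP in the gas phase is 7.5 kcal/mol higher than counted from the separated molecules. Keep basis-set superposition in mind: with a double-zeta basis, partners that sit close use each other's basis functions, so the complex and the saddle point both come out a few kcal/mol too low relative to the separated molecules.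

Where does the step lead? The path has a reaction energy in electronic energy between the minima at the two ends of the path at B3LYP-D3(BJ)/def2-SVP in the gas phase that comes to -1.9 kcal/mol. The path also has a reaction energy in electronic energy between the minima at the two ends of the path at ωB97M-V/def2-TZVP//B3LYP-D3(BJ)/def2-SVP in the gas phase that comes to -6.1 kcal/mol.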